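`C[Se@:1](=[O:5])[C:2](C)(C)[CH2:3]c1cccnc1`

Let us put the bonds on the board. H3-O5 has to form, H3-C3 has to break, and C2-Se1 has to break. The reaction as drawn is `C[Se@:1](=[O:5])[C:2](C)(C)[CH2:3]c1cccnc1>>C[Se:1][OH:5].C[C:2](C)=[CH:3]c1cccnc1`. The step drawn here, read from left to right, is a selenoxide syn elimination.

We read the left-hand side atom by atom. Se1 carries a methyl group, the double-bonded oxygen O5, and C2. The drawing marks Se1 as a stereocentre; on the right-hand side it carries no such mark. C2 is a quaternary carbon, bearing two methyl groups, Se1 and C3. C3 is a methylene carbon: one of its two hydrogens is H3, and it also bears the pyridine ring, joined through a ring carbon that is not next to the ring nitrogen.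

On the right-hand side the same atoms stand in two molecules. One has Se1 with its methyl group, bonded to O5; Se1-O5 drops to a single bond, and O5 now carries the former H3. The other is an alkene, in which C3-C2 rises to a double bond, with the two methyl groups on C2 and the pyridine ring on C3. H3 is the one hydrogen that moves in the drawing. None of the bonds of the pyridine ring or of the methyl groups stands among those that change. O5 sits on Se1, H3 sits on C3, and C2 joins Se1 to C3, so the atoms that exchange partners lie in one chain: O5, Se1, C2, C3, H3.

To follow that chain we need numbers. What follows is electronic energy at B3LYP-D3(BJ)/def2-SVP in the gas phase, with each barrier counted from the minimum at the reactant end of the path, wherever nothing else is named. The charges are IAO charges and the bond orders are of Wiberg's kind, in the IAO basis.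

Our finger goes on H3 and C2, and in the calculation 25% into the stretch of the path in which the bonds change, the electronic energy at B3LYP-D3(BJ)/def2-SVP in the gas phase stands at 7.5 kcal/mol above the minimum at the reactant end of the path; H3-O5 is 1.81 Å long (bond order 0.10), H3-C3 is 1.12 Å long (0.83), C2-Se1 is 2.38 Å long (0.64).

Where does the transition state lie? The transition state lies at 52% of the stretch of the path in which the bonds change. Staying with H3, O5 and C2, we find that 52% into the stretch of the path in which the bonds change, the electronic energy at B3LYP-D3(BJ)/def2-SVP in the gas phase stands at 14.0 kcal/mol above the minimum at the reactant end of the path; H3-O5 is 1.33 Å long (bond order 0.37), H3-C3 is 1.29 Å long (0.52), C2-Se1 is 2.58 Å long (0.39).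

The climb to this saddle point comes out as a barrier of 14.0 kcal/mol at B3LYP-D3(BJ)/def2-SVP in the gas phase, in electronic energy, above the minimum at the reactant end of the path. Right beside it stands a barrier of 22.9 kcal/mol at ωB97M-V/def2-TZVP//B3LYP-D3(BJ)/def2-SVP in the gas phase, in electronic energy, above the minimum at the reactant end of the path.

Do H3-C3 and H3-O5 change at one time or one after the other? Along the path H3-C3 and H3-O5 change together. And at the saddle point, which of these two has come further? At the transition state, H3-C3 and H3-O5 are about equally far along. Is the transition state early, central or late? Early or late is judged here by the bond orders: on average the three forming and breaking bonds have come 46% of their way at the transition state (early under 40%, late over 60%), which makes it central; the place on the way, in per cent of the stretch, is a second measure. Along the path the bonds change in one stage.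

From the point at 52% of the stretch of the path in which the bonds change, the energy has 24.6 kcal/mol yet to fall to the minimum at the product end of the path. The step as a whole comes to a reaction energy of -10.6 kcal/mol at B3LYP-D3(BJ)/def2-SVP in the gas phase, in electronic energy, between the minima at the two ends of the path.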